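A: What does it cost to close the ring in `c1cc([c:3]c(OC[CH:6]=[CH2:8])c1C(=O)C)OCCCCCN1Cc2c(CC1)cccc2>>[C@H:6]1(COc2[c:3]1c(ccc2C(C)=O)OCCCCCN1CCc2ccccc2C1)[CH2:8]`?

B: Name the step, then the bonds.

A: In kind, the step is a closure of a five-membered ring by an aryl radical on an allyl group.

B: Which bonds change?

A: C6-C3 forms, between the radical carbon C3 of the benzene ring and the inner alkene carbon C6. C8-C6 becomes single, and in the product the unpaired electron stands on the methylene carbon C8.

B: What is attached next to C3?

A: One ring neighbour of C3 carries the ether oxygen of the allyl group, and that oxygen reaches C6 through a single methylene carbon. The other neighbour carries an oxygen with a five-carbon chain that ends in a ring nitrogen. An acetyl group stands on the ring carbon next to the allyl ether carbon.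

B: How far apart are C6 and C3 at the saddle point, and has C8-C6 stretched there?

A: The calculation returns C6-C3 measuring 2.42 Å at the saddle point, beside a C8-C6 length of 1.34 Å at the saddle point.

B: Against what do those lengths stand?

A: The double bond comes in with C8-C6 at 1.32 Å at the reactant end of the path. The cyclised structure has a C6-C3 length of 1.52 Å at the path's product end, beside C8-C6 of length 1.49 Å in the path's last minimum.

B: Now the cost. How high is the climb?

A: The measure is gas-phase free energy (298 K, 1 atm, low modes treated after Grimme), from the path's first minimum. The neural network potential OrbMol v2 provided energies and geometries. The closure faces a barrier that comes to 1.8 kcal/mol. The barrier belongs to a single initial conformer.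

B: And the energy of the product?

A: The step carries a reaction energy of -37.8 kcal/mol between the two end minima. The potential was built to copy ωB97M-V in def2-TZVPD.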